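Student: Here is the step, `O=C1CC[N+:3](=[CH2:6])[N-:1]1.O=[N+]([O-])[CH:7]=[CH2:5]>>O=C1CC[N:3]2[CH2:6][CH2:5][C@@H:7]([N+](=O)[O-])[N:1]12`. How high is its barrier, and what does its transition state look like?

Tutor: The forecaster thought first of the orbitals: the filled orbital of the dipole should meet the empty orbital of the alkene. Let us put names to the molecules before we follow that thought. As drawn, from left to right, this step is a 1,3-dipolar cycloaddition of an azomethine imine to an alkene. Partner A is `[CH2:6]=[N+:3]1CCC(=O)[N-:1]1`, which bears N1, N3 and C6, and partner B is `[CH2:5]=[CH:7][N+](=O)[O-]`, which bears C5 and C7. Read the drawing slowly. N3 carries the positive charge and N1 the negative one. C6 is the methylene end on N3, and N1 sits next to the carbonyl carbon in the ring. The nitro group stands on C7, and C5 is the unsubstituted end of the alkene. Two bonds form, C6-C5 and N1-C7, and a new ring closes. C6-N3 drops to a single bond. C5-C7 drops to a single bond too.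

Now back to the reasoning from the structures alone. The forecaster reasoned that N1 would be a poor nucleophile because the carbonyl would draw its electrons away. It then mistook C6 for the end with the larger share of the filled orbital, which in an azomethine imine is the terminal nitrogen, N1, and so expected C6 to attack C5 first. The forecaster expected the nitro group to make C5 strongly electrophilic and to stabilise the partial charge on C7. C6-C5 should be well advanced at the transition state, while N1-C7 should lag considerably behind. The forecaster judged that a strongly exothermic ring closure should have an early transition state. It also guessed a figure for the barrier and a length for each new bond.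

With those guesses in hand, we can turn to the calculation and take one question at a time. Unless something else is named, an energy here is an electronic energy at ωB97M-V/def2-TZVP on geometries from B3LYP-D3(BJ)/def2-SVP in the gas phase and a barrier is counted from the separated molecules.

How high is the top of the path? On the geometries optimised at B3LYP-D3(BJ)/def2-SVP, the saddle point's and those of the minima on both sides, the barrier in electronic energy above the separated molecules in the gas phase comes to 2.4 kcal/mol at B3LYP-D3(BJ)/def2-TZVP, 5.0 kcal/mol at ωB97X-D/def2-TZVP and 3.8 kcal/mol at ωB97M-V/def2-TZVP. The blind forecast of 9.0 kcal/mol for the barrier in electronic energy above the separated molecules at ωB97M-V/def2-TZVP//B3LYP-D3(BJ)/def2-SVP in the gas phase turned out 5.2 kcal/mol too high. For the whole step the calculation arrives at a reaction energy that comes to -48.7 kcal/mol between the separate, relaxed molecules of the two sides, in electronic energy at ωB97M-V/def2-TZVP//B3LYP-D3(BJ)/def2-SVP in the gas phase.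

Next come the orbitals of the two partners. The gap from the HOMO of partner A to the LUMO of partner B at B3LYP-D3(BJ)/def2-SVP, 3.5 eV, is smaller than the gap from the HOMO of partner B to the LUMO of partner A at B3LYP-D3(BJ)/def2-SVP, 6.5 eV.

What does it cost to bring the partners into the shapes they have at the saddle point? The electronic distortion energy of partner B at B3LYP-D3(BJ)/def2-SVP in the gas phase, 9.5 kcal/mol, is smaller than that of partner A, 11.1 kcal/mol. Set against that cost stands an electronic interaction energy of -24.4 kcal/mol between the two distorted partners at the transition state at B3LYP-D3(BJ)/def2-SVP in the gas phase.

Now look at the saddle point itself. This transition state is endo, with a single imaginary frequency of 392i cm-1. The path has a single stage.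

Take the first new bond. The optimised structure has a C6-C5 distance of 2.03 Å at the transition state. The forecast of 2.15 Å for C6-C5 turned out 0.12 Å too long, which counts as a hit.

The second new bond comes next, and here the structure shows an N1-C7 distance of 2.47 Å. The forecast of 2.55 Å for N1-C7 turned out 0.08 Å too long, which counts as a hit.

At the other end of the path the calculation has a C6-C5 distance of 1.54 Å at the product end of the path and an N1-C7 distance of 1.41 Å.

Distances are one measure, and bond orders are another. Before we ask how far the bonds have come, a word on terms: by bond order is meant the Wiberg bond order in the IAO basis, by charge the IAO charge, at B3LYP-D3(BJ)/def2-SVP. The saddle point carries a C6-C5 bond order of 0.48 at the transition state and an N1-C7 bond order of 0.20. At the two old double bonds the same structure has a C6-N3 bond order of 1.31 and a C5-C7 bond order of 1.46. C6-C5 stands at 46% of its change in bond order, and N1-C7 stands at 18% of its change in bond order. Of the stretching of the two forming bonds in the imaginary mode, C6-C5 makes up 92%. Along the path C6-C5 changes before N1-C7. On average the two forming bonds stand at 32% of their change in bond order at the transition state. The blind forecast that the transition state would be early holds: this is an early transition state.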